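Question: how high is the barrier of the step drawn below, and what does each number quoted for it mean?

In the drawn reaction, `C[C:5]#[CH:2].Fc1c(F)c(F)c([S:3][OH:1])c(F)c1F>>C[C:5](=[CH2:2])[S@:3](c1c(F)c(F)c(F)c(F)c1F)=[O:1]`, C5 of the alkyne carries a methyl group and C2 carries one hydrogen. In the partner, S3 is bonded to a pentafluorophenyl ring and to O1, and O1 bears H1. As drawn, from left to right, this step is a syn addition of a sulfenic acid to an alkyne over five centres, giving the vinyl sulfoxide. C2-H1 and C5-S3 form, and O1-H1 breaks. In the product, S3 is bonded to O1, to C5 and to the ring, and the former H1 is bonded to C2.

How high is the saddle point of this step? Does one figure serve for every kind of energy? From which starting state is the count made?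

The setting, unless another is named: electronic energy, ωB97M-V/def2-TZVP//B3LYP-D3(BJ)/def2-SVP, the gas phase, with a barrier measured from the separated molecules. The bare electronic energy comes first, and the calculation gives a 16.9 kcal/mol barrier in electronic energy above the separated molecules at ωB97M-V/def2-TZVP//B3LYP-D3(BJ)/def2-SVP in the gas phase. With zero-point energy the step has a 15.0 kcal/mol barrier in electronic energy with zero-point energy above the separated molecules at ωB97M-V/def2-TZVP//B3LYP-D3(BJ)/def2-SVP in the gas phase. The next kind of energy brings a 14.5 kcal/mol barrier in enthalpy above the separated molecules at ωB97M-V/def2-TZVP//B3LYP-D3(BJ)/def2-SVP in the gas phase.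

The free energy of activation is the free-energy difference between the transition state and the starting state, and it is the quantity that enters the rate constant. The harmonic treatment gives a 25.7 kcal/mol barrier in free energy (harmonic, 1 atm) above the separated molecules at ωB97M-V/def2-TZVP//B3LYP-D3(BJ)/def2-SVP in the gas phase. The treatment of the low modes then leaves the step with a 26.8 kcal/mol barrier in free energy (low modes after Grimme, 1 atm) above the separated molecules at ωB97M-V/def2-TZVP//B3LYP-D3(BJ)/def2-SVP in the gas phase. The standard state is the last thing to vary, and the harmonic treatment now comes to a 23.8 kcal/mol barrier in free energy (harmonic, 1 M) above the separated molecules at ωB97M-V/def2-TZVP//B3LYP-D3(BJ)/def2-SVP in the gas phase. With the low modes treated in the same way, the step has a 24.9 kcal/mol barrier in free energy (low modes after Grimme, 1 M) above the separated molecules at ωB97M-V/def2-TZVP//B3LYP-D3(BJ)/def2-SVP in the gas phase.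

Every barrier so far starts from the separated molecules. Two partners offer a second zero, the complex that they form. Counted from the complex of the two partners the barrier in electronic energy at B3LYP-D3(BJ)/def2-SVP in the gas phase is 9.0 kcal/mol higher than counted from the separated molecules. The depth of the complex is no sharp number here: in a double-zeta basis close partners borrow each other's basis functions, and that lowers both the complex and the transition state by a few kcal/mol against the separated molecules. What, then, does the saddle point stand at when the count starts from the complex? The calculation places it at a 23.8 kcal/mol barrier in electronic energy above the complex of the two partners at ωB97M-V/def2-TZVP//B3LYP-D3(BJ)/def2-SVP in the gas phase. The free-energy count from that zero has a 24.0 kcal/mol barrier in free energy (harmonic, 1 M) above the complex of the two partners at ωB97M-V/def2-TZVP//B3LYP-D3(BJ)/def2-SVP in the gas phase.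

Where does the step lead? The path has a reaction energy of -18.6 kcal/mol in electronic energy between the minima at the two ends of the path at ωB97M-V/def2-TZVP//B3LYP-D3(BJ)/def2-SVP in the gas phase. The path also shows a reaction energy of -12.5 kcal/mol in electronic energy between the minima at the two ends of the path at B3LYP-D3(BJ)/def2-SVP in the gas phase.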